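Which groups sit on or next to the reacting atoms in `COc1cccc([CH2:4][CH2:2][S@@:5](C)=[O:8])c1>>COc1cccc([CH:4]=[CH2:2])c1.C[S:5][OH:8]`? As drawn, from left to right, this step is a sulfoxide syn elimination.

The reactant is a sulfoxide joined to a benzene ring through a chain of two carbons. C4 is the benzylic carbon: it bears the ring, C2 and two hydrogens, one of which is H4. The ring also carries a methoxy group, meta to the chain. C2 is a methylene carbon that links C4 to S5. S5 is the sulfoxide sulfur: besides C2 it bears a methyl group and O8, which is drawn with a double bond to sulfur, and its configuration is specified as drawn. Every species in the step is drawn neutral, with no formal charge.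

Which bonds change? Two bonds break, H4-C4 and C2-S5, and one forms, H4-O8. C4-C2 rises to a double bond, and S5-O8 drops to a single bond. H4 therefore passes from carbon to oxygen, while the sulfur and its oxygen part from the carbon chain. All of this is drawn as a single step, with one reactant on the left and two products on the right.

What is new in the products? The first is `[CH2:2]=[CH:4]c1cccc(OC)c1`, in which the new double bond joins C4 and C2. C4 now bears one hydrogen, and the chain ends in a methylene group. The second is `C[S:5][OH:8]`, methanesulfenic acid, in which S5 now bears only the methyl group and O8, and O8 bears the former H4.

Electronic energies in the gas phase, barriers from the reactant at its lowest located minimum; both levels on geometries from B3LYP-D3(BJ)/def2-SVP. This step's barrier is 23.9 kcal/mol at B3LYP/def2-SVP and 25.0 kcal/mol at B3LYP-D3(BJ)/def2-SVP: it moves by +1.1 kcal/mol. Eight of ten of the 60 steps of its class computed alike show a move between -0.4 kcal/mol and +1.4 kcal/mol, with a median of +0.7 kcal/mol: this step lies inside that span. For a next step of this class computed alike: add the class's median to the barrier at B3LYP/def2-SVP and allow for 1.1 kcal/mol: in eight of ten or more of these steps the sum lay that near the barrier at B3LYP-D3(BJ)/def2-SVP. This step's own sum, 24.6 kcal/mol, misses its barrier at B3LYP-D3(BJ)/def2-SVP by 0.4 kcal/mol: within the allowance; without the median added the miss is 1.1 kcal/mol; this step is one of the 60 steps counted. This step's barrier is better taken from ωB97M-V/def2-TZVP, which on the same geometries gives 35.7 kcal/mol.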